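`C[CH:4]([OH:8])[C:7]1(C)C[O:6]1`

Four bonds have to change here, C7-O8, C4-O6, C7-O6 and C4-O8, and you read the change in each of them from the drawn reaction: `C[CH:4]([OH:8])[C:7]1(C)C[O:6]1>>C[CH:4]1[O:6]C[C:7]1(C)[OH:8]`. In this step two carbon-oxygen bonds form and two carbon-oxygen bonds break; the steps of its class, steps that start from one molecule, taken from two public data sets and computed anew, all share this pattern of bonds between the same elements. The class takes in which changing bonds share an atom and leaves out all else in a structure; in size the members go up to 9 non-hydrogen atoms.

What is the reactant? It is an epoxide and a secondary alcohol in one molecule. Its three-membered ring holds O6, C7 and a methylene carbon. C7 carries no hydrogen: beyond the two ring bonds it bears a methyl group and C4. C4 stands outside the ring and bears a methyl group, a hydrogen and the hydroxyl oxygen O8. Which bonds are lost? C7-O6 breaks, and the epoxide opens. C4-O8 breaks, and C4 gives up its hydroxyl group. Which bonds are new? C7-O8 forms, and C4-O6 forms. And the saddle point between the two structures? There C4, O6, C7 and O8, the reacting atoms, form a ring of four atoms. What do you have in the product? It is an oxetane, with a new four-membered ring of O6, C4, C7 and the methylene carbon. C7 now bears the hydroxyl group as a tertiary alcohol carbon, and C4 bears the ring oxygen O6.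

Measured from the minimum at the reactant end of the path, the two barriers share one level, B3LYP-D3(BJ)/def2-SVP, which also gave geometries and harmonic frequencies; the gas counts as ideal, 1 atm, 298.15 K; in this class one molecule passes through the saddle point. To the electronic barrier are added the changes in zero-point energy and thermal enthalpy and the entropy term, which is minus the temperature times the change in entropy. This step's barrier is 72.1 kcal/mol in electronic energy and 69.8 kcal/mol in free energy: a correction of -2.3 kcal/mol. In the 127 steps counted for this class the median correction is -3.5 kcal/mol, four in five from -4.9 kcal/mol to -2.6 kcal/mol; this step's correction lies over that range. A margin of 1.4 kcal/mol around the electronic barrier less 3.5 kcal/mol took in at least four in five of these steps: keep it for a further step. What the median correction gives here, 68.6 kcal/mol, misses the computed 69.8 kcal/mol by 1.2 kcal/mol: inside the margin; the margin is the longer of that range's two sides from the median, so a step beyond the end nearer the median can still lie inside it.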